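`CC[C:9](=[O:3])[CH-:8][N+:1]#[C:2]C1CCC1`

How close does O3 have to get to C2 before the top of the climb is passed?

The step as drawn, for later me: `CC[C:9](=[O:3])[CH-:8][N+:1]#[C:2]C1CCC1>>CC[c:9]1[o:3][c:2](C2CCC2)[n:1][cH:8]1`. The step drawn here, read from left to right, is a ring closure of a C-acyl nitrile ylide to an oxazole.

Start with the left side, an open chain. An ethyl group sits on the carbonyl carbon C9, and C9 is joined to C8. C8 carries one hydrogen and the formal minus charge. Next along the chain is N1 with the formal plus charge, triple-bonded to C2, and C2 carries the cyclobutyl ring. On the right, C9, O3, C2, N1 and C8 make up a five-membered ring, with the ethyl group still on C9, the cyclobutyl ring still on C2 and the hydrogen still on C8.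

So the bookkeeping is short: C2-O3 forms and nothing breaks. Written with localised bonds, the ring also needs some rearranging. C9-O3 drops to a single bond, C8-C9 rises to a double bond, and the triple bond C2-N1 becomes a double bond.

Open points now. The bond orders are of Wiberg's kind, in the IAO basis and the charges are IAO charges, at B3LYP-D3(BJ)/def2-SVP. How far has C2-O3 come at the transition state? Has C9-O3 given up any double-bond character there? What has happened to C8-C9 and C2-N1? And which charges shift on the two atoms that have to meet?

The optimised transition state has C2-O3 at 2.54 Å at the transition state, with a bond order of 0.16 for C2-O3. C2-O3 has made 9% of its change in bond order. For the other bonds on my list, the same structure carries a bond order of 1.22 for C8-C9, a bond order of 2.21 for C2-N1 and a bond order of 1.63 for C9-O3. This is an early transition state.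

Now the two atoms that meet. For the oxygen, the path starts with O3 with a charge of -0.46 e at the reactant end of the path and then has O3 with a charge of -0.50 e at the transition state. For the carbon at the other end of the new bond, the path starts with C2 with a charge of 0.06 e at the reactant end of the path and then has C2 with a charge of 0.16 e at the transition state. Once the ring is closed, the new bond is a normal one: next comes C2-O3 at 1.36 Å at the product end of the path.

Energies last. Unless something else is named, an energy here is an electronic energy at ωB97X-D/def2-TZVP on geometries from B3LYP-D3(BJ)/def2-SVP in the gas phase and a barrier is counted from the reactant at its lowest located minimum. How high is the climb to that transition state? The calculation gives a barrier of 2.7 kcal/mol in electronic energy above the reactant at its lowest located minimum at ωB97X-D/def2-TZVP//B3LYP-D3(BJ)/def2-SVP in the gas phase. And where does the step end? The computed profile finishes with a reaction energy of -44.5 kcal/mol in electronic energy between the reactant and the product, each at its lowest located minimum at ωB97X-D/def2-TZVP//B3LYP-D3(BJ)/def2-SVP in the gas phase.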